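Which bonds have to be made and broken in `CC(C)/[CH:7]=[S+:2]/[O-:3].NC(=O)[CH:4]=[CH2:9]>>CC(C)[C@H:7]1[S:2][O:3][C@@H:4](C(N)=O)[CH2:9]1`, and how does its barrier depend on the calculation behind it?

Two bonds have to be made, C7-C9 and O3-C4, and none is broken outright: C7-S2 and C9-C4 each drop to a single bond. The step drawn here, read from left to right, is a 1,3-dipolar cycloaddition of a sulfine (a thiocarbonyl oxide) to an alkene.

Take the sulfine `CC(C)/[CH:7]=[S+:2]/[O-:3]` atom by atom. C7 is a carbon with one hydrogen and an isopropyl group, and it is doubly bonded to S2. S2 carries the formal positive charge and is singly bonded to O3, which carries the formal negative charge. The chain C7, S2, O3 is the reacting part of this molecule, with C7 and O3 as its two ends.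

The alkene `[CH2:9]=[CH:4]C(N)=O` is acrylamide. Its double bond joins C9, a methylene end with two hydrogens, to C4, which has one hydrogen and the primary amide group. The amide group is drawn alike on both sides of the arrow.

The ends of the two molecules pair up in one way as drawn: C7 bonds to the methylene end C9, and O3 bonds to C4, the carbon with the amide group. S2-O3 is drawn as a single bond on both sides of the arrow.

New in the product `CC(C)[C@@H:7]1[CH2:9][C@H:4](C(N)=O)[O:3][S:2]1` is a saturated five-membered ring of C7, S2, O3, C4 and C9, with the formal charges gone; C7 bears the isopropyl group, C4 the amide group, and both are drawn as stereocentres. The transition state of this step has the endo shape, with the amide carbonyl group s-cis to the reacting C9-C4 double bond, and at this transition state the reacting atoms form a ring of five atoms.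

Electronic energies in the gas phase, barriers from the separated molecules; both levels on geometries from B3LYP-D3(BJ)/def2-SVP. This step's barrier reads 11.9 kcal/mol at B3LYP/def2-SVP and 2.3 kcal/mol at B3LYP-D3(BJ)/def2-SVP, a move by -9.6 kcal/mol. The class's own record, 423 steps computed alike: a median move of -10.3 kcal/mol, eight of ten from -12.4 kcal/mol to -8.1 kcal/mol: this step lies inside that span. What to allow for on a next step of this class computed alike: 2.2 kcal/mol around the barrier at B3LYP/def2-SVP with the class's median added, as in eight of ten or more of these steps. For this step the sum is 1.6 kcal/mol and the barrier at B3LYP-D3(BJ)/def2-SVP 2.3 kcal/mol: 0.7 kcal/mol apart, within the allowance. A basis as small as def2-SVP describes oxidised sulfur poorly. With the geometries unchanged, a better level, ωB97M-V/def2-TZVP, gives this step a barrier of 14.2 kcal/mol.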